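Which bonds have to be made and broken in `CCO[C:1](=O)[O:3]/[CH:7]=[CH:4]\[CH:5]=[N:8]\C>>CCO[C:1](=O)[N:8](C)/[CH:5]=[CH:4]\[CH:7]=[O:3]`? N8-C1 forms, and O3-C1 breaks. The step drawn here, read from left to right, is a 1,5-shift of an acyl group from oxygen to nitrogen.

What are you starting from? The left side is an ethyl carbonate that also holds an imine. C1 carries a doubly bonded oxygen, an ethoxy group and O3. O3 is joined to C7, and from C7 you walk along a chain through C4 and C5 to N8. In that chain, C4-C7 and N8-C5 are drawn as double bonds. C7, C4 and C5 each carry one hydrogen, and N8 carries a methyl group.

And what do you end with? The right side is an ethyl carbamate that also holds an aldehyde. C1 passes from O3 to N8, and N8 is now bonded to three carbons: C1, C5 and the methyl carbon. What becomes of the chain? C7-O3 rises to a double bond, and C4-C7 drops to a single bond. C5-C4 rises to a double bond, and N8-C5 drops to a single bond. O3 is now the aldehyde oxygen on C7.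

Each reaction energy is taken between the reactant and the product, each at its lowest located minimum; all energies are electronic energies in the gas phase; one set of geometries, optimised at B3LYP-D3(BJ)/def2-SVP, serves both levels. This step's reaction energy reads -10.0 kcal/mol at B3LYP/def2-SVP and -12.3 kcal/mol at B3LYP-D3(BJ)/def2-SVP; that is a shift of -2.3 kcal/mol. Over 156 counted steps of this class, the shift has its median at -2.9 kcal/mol; -5.6 kcal/mol to -1.0 kcal/mol holds eight of ten; this step, one of those counted, lies inside that span. On a further step of the class, the reaction energy at B3LYP-D3(BJ)/def2-SVP is estimated as the one at B3LYP/def2-SVP less 2.9 kcal/mol; the margin is 2.7 kcal/mol, as far as that span reaches from the median; the margin tells how well the one level can stand in for the other in this class, not how accurate either is. On this step: -10.0 kcal/mol less 2.9 kcal/mol gives -12.9 kcal/mol, against -12.3 kcal/mol at B3LYP-D3(BJ)/def2-SVP; the difference, 0.6 kcal/mol, is inside the margin.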